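Two bonds carry this step: in `CCC(=O)/[CH:4]=[CH:6]/[C:2](C)(C)[S:8][C:7]#[N:5]>>CCC(=O)[C@H:4]([CH:6]=[C:2](C)C)[N:5]=[C:7]=[S:8]` you have to make N5-C4 and break S8-C2. Where do those atoms sit? S8 hangs on C2, the carbon with the two methyl groups, and it also holds C7, which is joined to N5 by a triple bond. C4 bears the carbonyl group and is double-bonded to C6, and C6 is joined to C2. Read it as a chain of six atoms, C4, C6, C2, S8, C7 and N5, and you see that the new bond links its two ends.

What else has to change in the drawing? The double bond C6-C4 drops to a single bond, C2-C6 rises to a double bond, C7-S8 rises to a double bond, and N5-C7 drops to a double bond. In the product, C4 carries N5, and the two methyl groups stay on C2, now at the end of a double bond.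

The step drawn here, read from left to right, is a [3,3]-sigmatropic rearrangement of an allylic cyanate or thiocyanate to an isocyanate or isothiocyanate.

Where does the geometry come from? The saddle point and the minima on both sides were optimised at B3LYP-D3(BJ)/def2-SVP in the gas phase, and every other level in this case is a single point on those geometries. At the saddle point the reacting atoms form a ring of six atoms, and the shape is s-cis: the carbonyl group on C4 has its oxygen on the same side of its bond to C4 as the double bond C6-C4.

So what is open? How high is the barrier? Does the product lie below the reactant? And how far does each number differ from level to level? You take these one level at a time.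

Let us fix the terms: here the level is B3LYP-D3(BJ)/def2-SVP in the gas phase, energies are told in electronic energy and a barrier is measured from the reactant at its lowest located minimum, save where something else is named. The calculation has a barrier of 14.7 kcal/mol in electronic energy above the reactant at its lowest located minimum at B3LYP-D3(BJ)/def2-SVP in the gas phase. From reactant to product, it has a -9.0 kcal/mol reaction energy in electronic energy between the reactant and the product, each at its lowest located minimum at B3LYP-D3(BJ)/def2-SVP in the gas phase.

Now keep the basis set and take the dispersion term away, which gives B3LYP/def2-SVP. What do you get? You get a barrier of 16.2 kcal/mol in electronic energy above the reactant at its lowest located minimum at B3LYP/def2-SVP//B3LYP-D3(BJ)/def2-SVP in the gas phase. For the step as a whole, you read a -10.6 kcal/mol reaction energy in electronic energy between the reactant and the product, each at its lowest located minimum at B3LYP/def2-SVP//B3LYP-D3(BJ)/def2-SVP in the gas phase. At B3LYP-D3(BJ)/def2-SVP, in electronic energy, the D3(BJ) dispersion term lowers the barrier, counted from the reactant at its lowest located minimum, by 1.5 kcal/mol.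

Next, put the dispersion term back and change the basis set, which gives B3LYP-D3(BJ)/6-31G(d). Here the saddle point has a barrier of 14.3 kcal/mol in electronic energy above the reactant at its lowest located minimum at B3LYP-D3(BJ)/6-31G(d)//B3LYP-D3(BJ)/def2-SVP in the gas phase. The two minima are separated by a -7.1 kcal/mol reaction energy in electronic energy between the reactant and the product, each at its lowest located minimum at B3LYP-D3(BJ)/6-31G(d)//B3LYP-D3(BJ)/def2-SVP in the gas phase. Going from B3LYP-D3(BJ)/def2-SVP to B3LYP-D3(BJ)/6-31G(d)//B3LYP-D3(BJ)/def2-SVP, in electronic energy in the gas phase, moves the barrier, counted from the reactant at its lowest located minimum, by 0.4 kcal/mol: the two values count as about the same.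

What about a different functional with a different basis set, M06-2X/def2-TZVP? Here you read a barrier of 24.2 kcal/mol in electronic energy above the reactant at its lowest located minimum at M06-2X/def2-TZVP//B3LYP-D3(BJ)/def2-SVP in the gas phase. Between reactant and product stands a -3.8 kcal/mol reaction energy in electronic energy between the reactant and the product, each at its lowest located minimum at M06-2X/def2-TZVP//B3LYP-D3(BJ)/def2-SVP in the gas phase. Going from B3LYP-D3(BJ)/def2-SVP to M06-2X/def2-TZVP//B3LYP-D3(BJ)/def2-SVP, in electronic energy in the gas phase, raises the barrier, counted from the reactant at its lowest located minimum, by 9.5 kcal/mol.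

What does the last level give for the saddle point? It gives a barrier of 22.8 kcal/mol in electronic energy above the reactant at its lowest located minimum at ωB97X-D/6-311+G(d,p)//B3LYP-D3(BJ)/def2-SVP in the gas phase. The product comes with a -6.1 kcal/mol reaction energy in electronic energy between the reactant and the product, each at its lowest located minimum at ωB97X-D/6-311+G(d,p)//B3LYP-D3(BJ)/def2-SVP in the gas phase. Going from B3LYP-D3(BJ)/def2-SVP to ωB97X-D/6-311+G(d,p)//B3LYP-D3(BJ)/def2-SVP, in electronic energy in the gas phase, raises the barrier, counted from the reactant at its lowest located minimum, by 8.1 kcal/mol.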